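`O=CC[N:5]([CH3:9])[CH3:6]`

The bonds to be made and broken, H6-H9, C6-H6 and C9-H9, can be read off `O=CC[N:5]([CH3:9])[CH3:6]>>O=CC[N+:5](=[CH2:9])[CH2-:6].[H][H]`. A class here gathers steps in which the same bonds change; in this step a hydrogen-hydrogen bond forms, two carbon-hydrogen bonds break and a carbon-nitrogen single bond becomes a double bond; its fellow members are steps that start from one molecule, from two public data sets, recomputed here. Membership goes by the changing bonds and by which of them share an atom, not by what else the molecule bears; the largest member has 7 non-hydrogen atoms.

What is the starting molecule? It is `[CH3:9][N:5]([CH3:6])CC=O`, a single neutral molecule, a tertiary amine. N5 carries three single bonds to carbon: to C9, to C6 and to a methylene group that in turn bears an aldehyde group. C9 and C6 are the carbons of two methyl groups, and each of them holds three hydrogens.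

Which hydrogens react? H9 stands on C9 and H6 stands on C6, one from each methyl group. In the reactant, the chain C9, N5, C6 lies between them. At the saddle point the reacting atoms H9, C9, N5, C6 and H6 form a ring of five atoms.

What is new in the products? The step has one reactant and two products. The new bond H6-H9 joins the two hydrogens in `[H][H]`, molecular hydrogen. In `[CH2:9]=[N+:5]([CH2-:6])CC=O`, N5-C9 rises to a double bond. C9 now bears two hydrogens, N5 a formal positive charge, and C6 two hydrogens and a formal negative charge.

Measured from the minimum at the reactant end of the path, the two barriers share one level, B3LYP-D3(BJ)/def2-SVP, which also gave geometries and harmonic frequencies; the gas counts as ideal, 1 atm, 298.15 K; in this class one molecule passes through the saddle point. To reach a free energy of activation the electronic barrier is corrected for zero-point energy, for thermal enthalpy and, through minus the temperature times its change, for entropy. This step's barrier goes from 69.3 kcal/mol in electronic energy to 64.1 kcal/mol in free energy: by -5.2 kcal/mol. In the 40 steps counted for this class the median correction is -5.8 kcal/mol, four in five from -6.7 kcal/mol to -4.6 kcal/mol; this step's correction lies inside that range. The rule to carry over: electronic barrier less 5.8 kcal/mol gives the barrier in free energy, within 1.2 kcal/mol for at least four in five counted steps. Checked on this step itself: 63.5 kcal/mol from the rule, 64.1 kcal/mol from the calculation, a distance of 0.6 kcal/mol, inside the margin.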